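How high is the barrier of this step, and what does its transition state look like?

Let us begin with what the forecaster could see and what it could not. It had the drawn reaction in front of it: `C[CH2:8][C:5](C)(C)[CH:3](O)[C:6](=O)O>>C[C:5](C)=[CH:3]O.C[CH2:8][C:6](=O)O`. It also had the list of bonds that change, the level and the medium. It had no number from the calculation.

Now read the drawing slowly, as it did. On the left, C5 is a quaternary carbon: it carries two methyl groups, the ethyl group through C8, and C3. C3 bears a hydroxyl group and the carboxyl carbon C6. On the right, C8 sits on C6 in the new acid, and C5 and C3 share a double bond. So the C8-C6 bond forms, the C5-C8 and C3-C6 bonds break, and C5-C3 rises to a double bond.

From there the forecaster pictured C8 migrating from C5 to C6 during the cleavage of C3-C6. It reasoned that an alkyl group would be a poor migrator compared with hydrogen. It argued that the bridging carbon would have no spherical orbital to offer and would have to adopt a partly pentacoordinate arrangement. It judged the cyclic array to be small and geometrically awkward. The forecaster thought that the hydroxyl on C3 and the two methyls on C5 would help a little. It concluded that no strong driving force would be available, and from this it reasoned its way to a figure for the barrier. It expected C3-C6 to be stretched past the point of half-breaking at the transition state. It expected the forming C8-C6 bond to lag somewhat, since alkyl migration should be the hardest component, and it guessed a length for that bond too. The forecaster reasoned that bond making and breaking would be nearly synchronous, so that the transition state would sit roughly midway between reactant and products.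

Take the energy next. Unless something else is named, an energy here is an electronic energy at M06-2X/def2-TZVP on geometries from B3LYP-D3(BJ)/def2-SVP in the gas phase, and a barrier is counted from the minimum at the reactant end of the path. Keeping the structures of the saddle point and of the minima on both sides as B3LYP-D3(BJ)/def2-SVP gave them, the barrier in electronic energy above the minimum at the reactant end of the path in the gas phase is 92.3 kcal/mol at B3LYP-D3(BJ)/def2-SVP, 95.4 kcal/mol at ωB97M-V/def2-TZVP and 96.3 kcal/mol at M06-2X/def2-TZVP. The blind forecast of 70.0 kcal/mol for the barrier in electronic energy above the minimum at the reactant end of the path at M06-2X/def2-TZVP//B3LYP-D3(BJ)/def2-SVP in the gas phase was 26.3 kcal/mol too low. For the step as a whole, the calculation has an 11.8 kcal/mol reaction energy in electronic energy between the minima at the two ends of the path at M06-2X/def2-TZVP//B3LYP-D3(BJ)/def2-SVP in the gas phase.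

Then the geometry. In the calculation the reacting atoms form a ring of four atoms at the transition state. Start with the new bond: the optimised saddle point has a C8-C6 distance of 1.86 Å at the transition state. The forecast of 2.20 Å for C8-C6 was 0.34 Å too long. The finished bond comes to a C8-C6 distance of 1.51 Å at the product end of the path.

Look next at the bond that C6 gives up. The computed path opens with a C3-C6 distance of 1.52 Å at the reactant end of the path and reaches a C3-C6 distance of 1.58 Å at the transition state. The forecast of 2.10 Å for C3-C6 was 0.52 Å too long.

The remaining bond to break is C5-C8, with a C5-C8 distance of 1.55 Å at the reactant end of the path and a C5-C8 distance of 2.40 Å at the transition state.

The question now is how far each bond has come. Bond orders are Wiberg bond orders in the IAO basis and charges are IAO charges, at B3LYP-D3(BJ)/def2-SVP. The saddle point carries a bond order of 0.60 for C8-C6 at the transition state, a bond order of 0.22 for C5-C8 and a bond order of 0.81 for C3-C6. Alongside these stands a bond order of 1.03 for C5-C3.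

Put as progress, C8-C6 stands at 62% of its change in bond order. Likewise, C5-C8 stands at 78% of its change in bond order. For the third of them, C3-C6 stands at 15% of its change in bond order. C5-C8 is further along than C3-C6 at the transition state, and at the transition state, C8-C6 is further along than C3-C6. The guess that C8-C6 would lag does not hold in the comparison with C3-C6. On average the three forming and breaking bonds stand at 51% of their change in bond order at the transition state, and the structure has a synchronicity of 0.64 at the transition state. Bond making and breaking are less synchronous there than the forecaster expected. Along the path the bonds change in one stage. The blind forecast that the transition state would be central holds: the transition state is central.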